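`[Cl:9][C:3][Cl:2].CC(C)(C)C[C:1]#[CH:7]`

Notes on this one, reacting atoms first. C3 carries two chlorines, Cl2 and Cl9, and nothing else. C7 is the terminal carbon of a triple bond and bears one hydrogen. C1 is the inner carbon of that triple bond, and a methylene links it to a tert-butyl group, which puts the quaternary carbon one atom away from C1. The step as drawn: `[Cl:9][C:3][Cl:2].CC(C)(C)C[C:1]#[CH:7]>>CC(C)(C)C[C:1]1=[CH:7][C@@:3]1([Cl:9])[Cl:2]`. The step drawn here, read from left to right, is an addition of a singlet carbene to an alkyne (a cyclopropene forms).

On the left stand two separate molecules. The first, `[Cl:9][C:3][Cl:2]`, is dichlorocarbene, whose carbon C3 has just two bonds. The second, `C#CCC(C)(C)C`, is a terminal alkyne with seven carbons. On the right stands one molecule, `CC(C)(C)CC1=CC1(Cl)Cl`, which holds a three-membered ring with one carbon-carbon double bond in it. All eight carbons and both chlorines of the left side appear in it, with no by-product drawn.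

Two bonds are new on the product side: C3-C7 and C3-C1. C3 ends up attached to both carbons of the former triple bond, with four bonds where the carbene had two. C7-C1 is triple on the left and double on the right. No pair of bonded atoms comes apart as drawn; what is gone is the third bond between C7 and C1. The drawing gives the two ends of the step and says nothing on the order in which C3-C7 and C3-C1 form.

In this class two molecules become one; both reaction energies are taken between the separate, relaxed molecules of the two sides, the reactant side's energy being taken off the product side's; geometries, harmonic frequencies and energies are all computed at B3LYP-D3(BJ)/def2-SVP in the gas phase. A correction of +3.8 kcal/mol leads from this step's reaction energy of -74.0 kcal/mol in electronic energy to -70.2 kcal/mol with zero-point energy. The correction is a change in zero-point energy, the energy that every vibration keeps even at absolute zero: one molecule made from two has more vibrations than the two had together. Class aside, over 22,029 computed steps in which two molecules become one, none larger than 28 non-hydrogen atoms, the middle one of the corrections is +4.5 kcal/mol; four in five stay between +3.4 kcal/mol and +5.6 kcal/mol; for a step whose class is not counted, that gives: electronic reaction energy plus 4.5 kcal/mol, margin 1.1 kcal/mol. That count is mostly of cycloadditions, though, and a whole class of any kind can lie outside its margin. Narrowed to this class (239 counted steps) the median correction is +3.7 kcal/mol and four in five fall between +3.4 kcal/mol and +3.9 kcal/mol; this step lies inside that range. With the class known, add 3.7 kcal/mol to a further step's electronic reaction energy to get the one with zero-point energy, with a margin of 0.3 kcal/mol, as far as that range reaches from the median; the margins told here describe the correction's spread, not the reaction energy's accuracy. For this step the coarser estimate is -69.5 kcal/mol, the computed value -70.2 kcal/mol: 0.7 kcal/mol away, inside the coarser rule's margin of 1.1 kcal/mol. By the class's median, -74.0 kcal/mol plus 3.7 kcal/mol, the estimate for this step is -70.3 kcal/mol: a gap of 0.1 kcal/mol to the computed -70.2 kcal/mol, inside the class's margin of 0.3 kcal/mol; on this step the class's rule is the closer of the two. B3LYP-D3(BJ)/def2-SVP puts this step's electronic reaction energy too low: on the same geometries ωB97M-V/def2-TZVP gives -67.5 kcal/mol.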